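Which bonds change between the labelled atoms of this step, and what is its computed barrier? In `CO[B:4](OC)[CH2:5]/[CH:8]=[CH:9]\C`, the boron atom B4 carries two methoxy groups and the methylene carbon C5; C5 is bonded to C8, C8 is doubly bonded to C9, and C9 bears a methyl group. In `FC[CH:6]=[O:3]`, the carbonyl carbon C6 bears a hydrogen and a fluoromethyl group and is doubly bonded to O3. The step is drawn as `CO[B:4](OC)[CH2:5]/[CH:8]=[CH:9]\C.FC[CH:6]=[O:3]>>CO[B:4](OC)[O:3][C@H:6](CF)[C@H:9](C)[CH:8]=[CH2:5]`. The step drawn here, read from left to right, is an allylboration of an aldehyde. Two bonds form: C9-C6 joins the methyl-bearing alkene carbon to the carbonyl carbon, and B4-O3 joins the boron atom to the carbonyl oxygen. One bond breaks, C5-B4. C8-C5 rises to a double bond, C9-C8 drops to a single bond, and O3-C6 drops to a single bond. In the product, C5 is a terminal methylene group, and C9 carries the methyl group, a hydrogen, C6 and C8. C6 and C9 are both stereocentres as drawn. At the saddle point the reacting atoms form a ring of six atoms, in a boat shape. A solvent model enters by single points alone, on the geometries optimised in the gas phase; every barrier is taken from the separated molecules; the barriers told here are electronic energies, all at B3LYP-D3(BJ)/def2-SVP. This step has a barrier of 3.9 kcal/mol in the gas phase and one of 4.9 kcal/mol in a conductor-like polarizable continuum model of toluene; the shift with the change of medium is +1.0 kcal/mol. Across the 56 steps counted in this class, the median of the shifts is +0.7 kcal/mol, and +0.4 kcal/mol to +1.3 kcal/mol is the span of eight in ten; this step, itself counted, lies within that span. Turning to a further step of this class, the class's rule gives that step's barrier in the conductor-like model of toluene as the one in the gas phase plus 0.7 kcal/mol, the margin being 0.6 kcal/mol (so far does the span reach from its median); the margin is on the shift alone, not on how true the continuum model is; at 0.6 kcal/mol the margin is over half of the median's 0.7 kcal/mol: the rule says which way the barrier shifts rather than how far. For the step at hand, 3.9 kcal/mol plus 0.7 kcal/mol gives 4.6 kcal/mol; the calculation in the conductor-like model of toluene gives 4.9 kcal/mol; the two lie 0.3 kcal/mol apart, inside the margin; had nothing been added, 1.0 kcal/mol would lie between the two. With the geometries unchanged, a better level, ωB97M-V/def2-TZVP, gives this step a gas-phase barrier of 11.6 kcal/mol.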